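`C[CH:8]=[N+:9]=[N-:3].COC[C:5](C)=[S:6]`

The bonds to be made, C8-S6 and N3-C5, and the double bonds to be given up can be read from the labelled reaction `C[CH:8]=[N+:9]=[N-:3].COC[C:5](C)=[S:6]>>COC[C@:5]1(C)[N:3]=[N:9][C@H:8](C)[S:6]1`. As drawn, from left to right, this step is a 1,3-dipolar cycloaddition of a diazo compound to a thiocarbonyl group. The left side holds two separate molecules. The diazo compound `C[CH:8]=[N+:9]=[N-:3]` has its carbon end at C8, which bears a methyl group and one hydrogen, and its nitrogen chain runs from C8 through N9, with the formal positive charge, to the terminal N3, with the formal negative charge. The thiocarbonyl partner `COC[C:5](C)=[S:6]` has a double bond between C5 and S6, and C5 bears a methyl group and a methoxymethyl group. The right side holds one neutral molecule, `COC[C@:5]1(C)[N:3]=[N:9][C@H:8](C)[S:6]1`, a five-membered ring of C5, N3, N9, C8 and S6. The new bond C8-S6 joins the carbon end of the diazo compound to sulfur, and the new bond N3-C5 joins the terminal nitrogen to the thiocarbonyl carbon. C8-N9 drops to a single bond, and S6-C5 drops to a single bond. The formal charges on N9 and N3 are gone in the product. C5 and C8 are drawn as stereocentres in the product, each with a defined configuration. In this class two molecules become one; energies, geometries and harmonic frequencies alike come from B3LYP-D3(BJ)/def2-SVP, gas phase; both reaction energies are taken between the separate, relaxed molecules of the two sides, the reactant side's energy being taken off the product side's. A correction of +4.1 kcal/mol leads from this step's reaction energy of -34.6 kcal/mol in electronic energy to -30.5 kcal/mol with zero-point energy. The correction is a change in zero-point energy, the energy that every vibration keeps even at absolute zero: one molecule made from two has more vibrations than the two had together. Over all 22,029 computed steps in which two molecules become one, whatever their class, none larger than 28 non-hydrogen atoms, +4.5 kcal/mol is the median correction, and from +3.4 kcal/mol to +5.6 kcal/mol lie four in five; where no class is known, add 4.5 kcal/mol to the electronic reaction energy and keep a margin of 1.1 kcal/mol. That count is mostly of cycloadditions, though, and a whole class of any kind can lie outside its margin. +4.0 kcal/mol is the median correction of 71 counted steps of this one class; four in five of them lie from +3.4 kcal/mol to +4.7 kcal/mol; this step lies inside that range. With the class known, add 4.0 kcal/mol to a further step's electronic reaction energy to get the one with zero-point energy, with a margin of 0.7 kcal/mol, as far as that range reaches from the median; the two margins come from how far the corrections scatter; the error of the level itself is in neither. Worked on this step, the rule by the count of molecules gives -30.1 kcal/mol; computed: -30.5 kcal/mol; 0.4 kcal/mol apart, inside the count's margin of 1.1 kcal/mol. The class's rule, worked likewise: -34.6 kcal/mol plus 4.0 kcal/mol gives -30.6 kcal/mol, 0.1 kcal/mol from the computed -30.5 kcal/mol, inside the class's margin of 0.7 kcal/mol; on this step the class's rule is the closer of the two.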